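The nitrile sulfide `C[C:3]#[N+:9][S-:8]` carries a methyl group on C3, and its chain runs from C3 through N9 to S8. The alkene `C[C:7](C)=[CH:6]c1ncco1` has two methyl groups on C7 and, on C6, one hydrogen and an oxazole ring, bonded through the ring carbon that lies between the ring nitrogen and the ring oxygen. The two molecules combine to `C[C:3]1=[N:9][S:8][C:7](C)(C)[C@@H:6]1c1ncco1`.

The step drawn here, read from left to right, is a 1,3-dipolar cycloaddition of a nitrile sulfide to an alkene.

In the nitrile sulfide, N9 bears the formal positive charge and S8 the formal negative charge, while C3 and S8 are the two ends of the chain. C6 and C7 are the carbons of the alkene double bond. Two bonds form: C3-C6 joins the methyl-bearing carbon of the nitrile sulfide to the oxazole-bearing carbon of the alkene, and S8-C7 joins sulfur to the carbon with the two methyl groups. C6-C7 drops to a single bond. C3-N9, drawn triple on the left, is drawn double in the product, which has no formal charges. The new ring is five-membered, with the sequence C3, N9, S8, C7, C6. C6 is drawn there as a stereocentre with one configuration, bearing hydrogen, the oxazole ring, C3 and C7.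

One level serves throughout, B3LYP-D3(BJ)/def2-SVP, and the energies are electronic; a solvent model enters by single points alone, on the geometries optimised in the gas phase; barriers are heights above the separated molecules. The barrier of this step is 6.2 kcal/mol in the gas phase, 8.5 kcal/mol in a conductor-like polarizable continuum model of toluene; that makes a shift of +2.3 kcal/mol. With 570 steps of this class counted, the median of the shifts is +1.4 kcal/mol, and +0.9 kcal/mol to +2.3 kcal/mol is the span of eight in ten; this step is one of the counted; it lies at the upper edge of that span. If a further step of this class is in question, the class's rule gives that step's barrier in the conductor-like model of toluene as the one in the gas phase plus 1.4 kcal/mol, plus or minus 0.9 kcal/mol (so far does the span reach from its median); the margin is as wide as the shift scatters in the class and says nothing of a model's accuracy; more than half of the median shift is margin here (0.9 kcal/mol of 1.4 kcal/mol): the direction carries to a further step, the size much less so. For the step at hand, 6.2 kcal/mol plus 1.4 kcal/mol gives 7.6 kcal/mol, while the conductor-like model of toluene gives 8.5 kcal/mol, so that 0.9 kcal/mol lies between the two, inside the margin; with nothing added the gap would be 2.3 kcal/mol.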